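Two new bonds have to be made in `C=C[C:9](C(=O)OC)=[N+:2]=[N-:8].N#CC[C:6]#[CH:7]>>C=C[C@@:9]1(C(=O)OC)[N:2]=[N:8][CH:7]=[C:6]1CC#N`: C9-C6 and N8-C7. C9-N2 drops to a single bond, the triple bond between C6 and C7 ends up as a double bond, and no link between two atoms is lost. The atoms C9, N2, N8, C7 and C6 close into a ring of five atoms. C9 then carries the vinyl group, the ester group and two ring bonds, and the cyanomethyl group stands on C6.

The step drawn here, read from left to right, is a 1,3-dipolar cycloaddition of a diazo compound to an alkyne.

Between the two ends of this step lies a saddle point. How high does it stand? And does that height stay one number when the kind of energy or the starting point of the count is changed?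

The height comes first. The level is ωB97M-V/def2-TZVP//B3LYP-D3(BJ)/def2-SVP in the gas phase, the energies are given in electronic energy and a barrier is counted from the separated molecules, unless something else is named. For the saddle point, the calculation gives a barrier of 19.1 kcal/mol at ωB97M-V/def2-TZVP//B3LYP-D3(BJ)/def2-SVP in the gas phase, in electronic energy, above the separated molecules.

What becomes of this number as the kind of energy changes? Zero-point energy comes in first, with a barrier of 20.0 kcal/mol at ωB97M-V/def2-TZVP//B3LYP-D3(BJ)/def2-SVP in the gas phase, in electronic energy with zero-point energy, above the separated molecules. Enthalpy comes next, with a barrier of 19.5 kcal/mol at ωB97M-V/def2-TZVP//B3LYP-D3(BJ)/def2-SVP in the gas phase, in enthalpy, above the separated molecules. The step in free energy then has a barrier of 33.0 kcal/mol at ωB97M-V/def2-TZVP//B3LYP-D3(BJ)/def2-SVP in the gas phase, in free energy (harmonic, 1 atm), above the separated molecules.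

How are the soft vibrations handled? In the treatment of low modes after Grimme, the entropy of each vibration lies between that of a harmonic oscillator and that of a free rotor, and the softer the vibration, the closer it comes to the rotor, while zero-point energy and enthalpy stay harmonic. This treatment leads to a barrier of 33.8 kcal/mol at ωB97M-V/def2-TZVP//B3LYP-D3(BJ)/def2-SVP in the gas phase, in free energy (low modes after Grimme, 1 atm), above the separated molecules.

The standard state is the last thing to vary. The harmonic treatment now comes to a barrier of 31.1 kcal/mol at ωB97M-V/def2-TZVP//B3LYP-D3(BJ)/def2-SVP in the gas phase, in free energy (harmonic, 1 M), above the separated molecules. The treatment after Grimme comes to a barrier of 32.0 kcal/mol at ωB97M-V/def2-TZVP//B3LYP-D3(BJ)/def2-SVP in the gas phase, in free energy (low modes after Grimme, 1 M), above the separated molecules.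

From where is the height counted? All the values so far start from the separated molecules. The two partners also form a complex at the reactant end of the path, a minimum that serves as a starting point of its own. Counted from there, the step has a barrier of 25.3 kcal/mol at ωB97M-V/def2-TZVP//B3LYP-D3(BJ)/def2-SVP in the gas phase, in electronic energy, above the complex of the two partners. The same starting point yields a barrier of 27.2 kcal/mol at ωB97M-V/def2-TZVP//B3LYP-D3(BJ)/def2-SVP in the gas phase, in free energy (low modes after Grimme, 1 atm), above the complex of the two partners.

How far apart do the two zeros lie? Counted from the complex of the two partners the barrier in electronic energy at B3LYP-D3(BJ)/def2-SVP in the gas phase is 8.5 kcal/mol higher than counted from the separated molecules. One caution: in a basis of this size each partner borrows the other's basis functions once the two are close, which lowers the complex and the transition state by a few kcal/mol against the separated molecules (basis-set superposition).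

Where does the step lead? It ends at the ring `C=C[C@@:9]1(C(=O)OC)[N:2]=[N:8][CH:7]=[C:6]1CC#N`, with the new bonds C9-C6 and N8-C7 in place.

The step carries a -32.3 kcal/mol reaction energy at B3LYP-D3(BJ)/def2-SVP in the gas phase, in electronic energy, between the minima at the two ends of the path.

The path ends on a -37.7 kcal/mol reaction energy at ωB97M-V/def2-TZVP//B3LYP-D3(BJ)/def2-SVP in the gas phase, in electronic energy, between the minima at the two ends of the path.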